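`c12n(C)c(n(C)c(=O)c1[nH][c:7]([N:3]1[CH2:4][CH2:1][N:5]([CH3:6])[CH2:2][CH2:8]1)n2)=O`

The ring C1-C4-N3-C8-C2-N5 is the part that moves in this molecule, a piperazine bonded through N3 to C7 of a fused bicyclic system and carrying the methyl group C6 on N5: `c12n(C)c(n(C)c(=O)c1[nH][c:7]([N:3]1[CH2:4][CH2:1][N:5]([CH3:6])[CH2:2][CH2:8]1)n2)=O`. Atoms C4 and C8 flank N3, atoms C1 and C2 flank N5, and N5 stands across the ring from N3. No bond forms or breaks: this is a piperazine ring moving out of its chair. The chair is the one in which C6 on N5 is axial. A chair stands at the start and a twist-boat at the end. Behind both energies and geometries stands a neural network potential, OrbMol v2.

The forecaster began from the methyl group on N5, judged this chair to be the less favourable one on account of its contacts with the axial hydrogens on C4 and C8, and counted that strain as already included in the zero of energy. Leaving the chair was thought to release much of it, as the methyl group could swing to a pseudo-equatorial position in the twist-boat, and this placed the end point less far above the start than in an ordinary saturated carbon ring. N3, bonded to C7 of the electron-poor fused system, was taken to share its lone pair with that system and to be flattened, which was reckoned to cheapen torsion around it and ease passage through the half-chair-like region. Twisting was held to disturb that overlap a little, while the ring hydrogen next to C7 and the nearby ring nitrogen were assigned only mild contacts with C4 and C8. Nitrogen ring members carry fewer eclipsing hydrogens than carbons, and the forecaster accordingly put the barrier below that of a purely carbon ring. The strained start was taken to trim it further, though not all of the strain was thought to be gone at the transition state.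

Barriers start from the starting form, in gas-phase electronic energy. The path from the chair crosses a barrier of 5.5 kcal/mol. The path began from one starting conformer. For the barrier the forecast was 8.5 kcal/mol, 3.0 kcal/mol too high. The second minimum sits 4.0 kcal/mol above the first. The guess of 3.5 kcal/mol for end minus start turned out 0.5 kcal/mol too low. The twist-boat is held by a barrier of 1.5 kcal/mol for the way back. In the chair the total pucker of the ring is 0.53 Å, at the saddle point 0.58 Å, in the twist-boat 0.71 Å. The sum of the three bond angles at N3 moves from about 350° through 359° in the transition structure to about 355°. The angle sum at N5 reads 337° at the transition state, against about 335° in the chair and about 335° in the twist-boat. A turn about N3-C7 comes with the motion. The potential imitates ωB97M-V/def2-TZVPD. Whether this chair is the lower of the two was not computed. The opposite chair lies beyond this step and was not computed.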